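`Cl[C:8]([CH:4]=[CH2:1])=[CH2:6].O=C1OCC[C:2]1=[CH2:3]`

Two bonds have to be made, C1-C3 and C6-C2, and no bond is broken outright. C4-C8 rises to a double bond, while C1-C4, C8-C6 and C3-C2 each drop to a single bond. The atoms belong to the diene `C=CC(=C)Cl` and the alkene `C=C1CCOC1=O`, and the labelled reaction reads `Cl[C:8]([CH:4]=[CH2:1])=[CH2:6].O=C1OCC[C:2]1=[CH2:3]>>O=C1OCC[C@:2]12[CH2:6][C:8](Cl)=[CH:4][CH2:1][CH2:3]2`.

The diene is an open chain of four carbons, running C6, C8, C4, C1. C6 and C1 are its two methylene ends, and C4 carries one hydrogen. C8, an inner carbon of the chain, carries a chlorine atom, the one substituent on the diene.

The alkene is a lactone. Its ring has five atoms: a carbonyl carbon, the ring oxygen, two methylene carbons and C2. C2 stands directly next to the carbonyl carbon, and its double bond runs out of the ring to the methylene carbon C3. C1, C3 and C6 are thus all methylene carbons, and C2 is the one carbon among the four ends that bears no hydrogen.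

The product `O=C1OCC[C@@:2]12[CH2:3][CH2:1][CH:4]=[C:8](Cl)[CH2:6]2` is a spiro compound, with a new six-membered carbocycle beside the lactone ring. Going round the new ring from C2, the atoms are C6, C8, C4, C1 and C3. C2 is the spiro centre, shared by both rings, and the carbonyl carbon remains its neighbour. The chlorine atom remains on C8, which now forms one end of the ring's double bond, with C4 at the other end. C6 stands between C2 and C8 as a methylene group, and C1 and C3 are methylene groups as well. The ring oxygen and the two methylene carbons of the lactone stay as drawn.

As drawn, this reaction is a Diels-Alder reaction; a card of that class is counted over 43 such reactions that we have computed ourselves, each with a path that joins its two ends; all of them are computed here along the path that puts the dienophile's carbonyl, cyano or nitro group endo (under the diene, towards its two inner carbons) and places the carbon that bears it 1,3 to the diene's substituted carbon on the new ring, and pair a 2-substituted open-chain diene with a 1,1-disubstituted alkene. A barrier counts from the separated molecules; all energies are electronic, at ωB97M-V/def2-TZVP//B3LYP-D3(BJ)/def2-SVP in the gas phase. On the card the middle eight tenths of the barriers run from 14.4 kcal/mol to 19.2 kcal/mol, around a median of 16.9 kcal/mol. The card's test on itself: each member is left out in turn and given the median of the others; the mean absolute error is 1.6 kcal/mol, and 63% of the estimates lie within two kcal/mol. The card's estimate for this reaction, made without it, comes to 16.9 kcal/mol. Calculated, the barrier is 19.3 kcal/mol. Against the card's middle eight tenths this barrier lies at the span's upper edge. At 2.4 kcal/mol too low, the estimate's miss is larger than the card's mean error of 1.6 kcal/mol. At the saddle point, for C1-C3 eight of ten of the card's reactions have 1.98 Å to 2.11 Å, the card estimates 2.04 Å, and the calculation gives 2.11 Å; for C6-C2 eight of ten of the card's reactions have 2.44 Å to 2.68 Å, the card estimates 2.56 Å, and the calculation gives 2.48 Å. By how far its bonds have changed, this is an early transition state.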